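The structures as drawn already say which groups stand at the reacting atoms. `[CH:5]#[N+:3][S-:6]` is a linear chain of three heavy atoms, with C5 and its hydrogen at one end, N3 in the middle and S6 at the other end. `N#CC[C:2]1=[CH:8]CCCC1` is a six-membered ring with a cyanomethyl group on it. Its double bond joins C2 and C8. C2 bears the cyanomethyl group and a ring methylene, while C8 bears a hydrogen and a ring methylene.

Two orientations are open to this pair, and each makes two new bonds. In the first, the cyanomethyl-bearing carbon at sulfur path, drawn as `[CH:5]#[N+:3][S-:6].N#CC[C:2]1=[CH:8]CCCC1>>N#CC[C@:2]12CCCC[C@H:8]1[CH:5]=[N:3][S:6]2`, a new bond forms between C5 and C8 and another between S6 and C2, leading to `N#CC[C@]12CCCC[C@H]1C=NS2`. In the second, the cyanomethyl-bearing carbon at carbon path, drawn as `[CH:5]#[N+:3][S-:6].N#CC[C:2]1=[CH:8]CCCC1>>N#CC[C@:2]12CCCC[C@H:8]1[S:6][N:3]=[CH:5]2`, the new bonds are C5-C2 and S6-C8, leading to `N#CC[C@@:2]12[CH:5]=[N:3][S:6][C@@H:8]1CCCC2`. The drawings of both paths show the same changes elsewhere: C5-N3 is triple on the left of the arrow and double on the right, and the ring double bond drops to a single bond. The two paths differ only in which end of the chain reaches which ring carbon.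

From the structures, the forecaster reasoned that a short new carbon-carbon bond at the substituted C2 would be costly. The forecaster thought that sulfur would tolerate C2 better because it forms a longer and more polarizable bond. The compact carbon end should settle over the open C8. The forecaster argued that alkyl substitution at C2 would push occupied frontier density toward C8. The forecaster reasoned that C5 would be the more electrophilic end and would seek that density at C8. The forecaster expected that the path joining S6 to C2 and C5 to C8 would have the lower barrier.

Barriers are counted from the separated molecules; unless something else is named they are given in electronic energy, in the gas phase, at ωB97M-V/def2-TZVP//B3LYP-D3(BJ)/def2-SVP. The blind forecast that the cyanomethyl-bearing carbon at sulfur path would have the lower barrier does not hold: the barrier in electronic energy above the separated molecules at ωB97M-V/def2-TZVP//B3LYP-D3(BJ)/def2-SVP in the gas phase on the cyanomethyl-bearing carbon at carbon path, 11.3 kcal/mol, and that on the cyanomethyl-bearing carbon at sulfur path, 12.1 kcal/mol, are about the same.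

What do the two saddle points look like? By bond order is meant the Wiberg bond order in the IAO basis, by charge the IAO charge, at B3LYP-D3(BJ)/def2-SVP. The transition state is early in both paths. Bond by bond, C5-C8 stands at 31% of its change in bond order at the transition state of the cyanomethyl-bearing carbon at sulfur path, and S6-C2 stands at 23% of its change in bond order. The rival orientation has its own pair of values: C5-C2 stands at 33% of its change in bond order at the transition state of the cyanomethyl-bearing carbon at carbon path, and S6-C8 stands at 28% of its change in bond order.

Now the verdict on the two barriers. The barrier in electronic energy above the separated molecules at ωB97M-V/def2-TZVP//B3LYP-D3(BJ)/def2-SVP in the gas phase of the cyanomethyl-bearing carbon at sulfur path and that of the cyanomethyl-bearing carbon at carbon path lie 0.8 kcal/mol apart, which counts as about the same. The cyanomethyl-bearing carbon at carbon path and the cyanomethyl-bearing carbon at sulfur path lie too close to name a winner.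

The charges come next, beginning with the ring carbons. One saddle point has C2 with a charge of 0.03 e at the transition state of the cyanomethyl-bearing carbon at sulfur path, beside C8 with a charge of -0.16 e. The other shows C2 with a charge of -0.01 e at the transition state of the cyanomethyl-bearing carbon at carbon path, beside C8 with a charge of -0.12 e. For the two ends of the chain, the two paths are about the same in the charge on C5 and the charge on S6, all at the transition state.

A second pair of barriers stands beside the first: the barrier in electronic energy above the separated molecules at B3LYP-D3(BJ)/def2-SVP in the gas phase on the cyanomethyl-bearing carbon at carbon path, 5.9 kcal/mol, and that on the cyanomethyl-bearing carbon at sulfur path, 6.8 kcal/mol, are about the same. The products remain, and here the reaction energy in electronic energy between the separate, relaxed molecules of the two sides at ωB97M-V/def2-TZVP//B3LYP-D3(BJ)/def2-SVP in the gas phase on the cyanomethyl-bearing carbon at sulfur path, -52.8 kcal/mol, is lower than that on the cyanomethyl-bearing carbon at carbon path, -51.4 kcal/mol.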